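`O=[CH:7][CH2:6]/[CH:3]=[CH:2]/O`

Which bonds among C2, C3, C6 and C7 have to be made, and which broken, in `O=[CH:7][CH2:6]/[CH:3]=[CH:2]/O>>O=[CH:7][C@H:3]1[C@H:2](O)[CH2:6]1`? Two carbon-carbon bonds form, a carbon-carbon bond breaks and a carbon-carbon double bond becomes a single bond: this pattern the step shares with the other members of its class, steps that start from one molecule, all from a public data set, all recomputed at one level. For the class it counts which bonds change and which of them share an atom, nothing else in the molecule; no member has more than 10 non-hydrogen atoms.

What is the starting molecule? It is an open chain of four carbons, an aldehyde at one end and an enol at the other. C7 is the aldehyde carbon and bears one hydrogen. C6 is a methylene group bonded to C7 and C3. C3 and C2 share the double bond, and C2 bears the hydroxyl group. Across that double bond, C6 and the hydroxyl group stand trans.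

What happens at the aldehyde carbon? C6-C7 breaks, and C7-C3 forms in the same step.

What happens at the enol end? C6-C2 forms, and C2-C3 drops to a single bond.

What is new in the product? It holds a cyclopropane ring of C2, C3 and C6. The aldehyde group now stands on C3, beside one hydrogen, and C2 bears the hydroxyl group and one hydrogen. C2 and C3 are drawn as stereocentres.

What do the reacting atoms form at the saddle point? There C2, C3, C7 and C6 form a ring of four atoms.

The two barriers told here count from the minimum at the reactant end of the path; in this class one molecule passes through the saddle point; all at B3LYP-D3(BJ)/def2-SVP in the gas phase, the geometries and harmonic frequencies too. The energy that vibrations keep at absolute zero, the zero-point energy, differs between starting point and saddle point: that difference is added to the electronic barrier. With zero-point energy the barrier of this step reads 70.8 kcal/mol, in electronic energy 72.2 kcal/mol: they differ by the correction, -1.4 kcal/mol. 257 steps counted for the class: a median correction of -2.0 kcal/mol, four in five between -3.1 kcal/mol and -1.3 kcal/mol; this step's correction lies inside that range. With only the electronic barrier of a further step in hand: take off 2.0 kcal/mol, keep 1.1 kcal/mol as margin; at least four of five counted steps lay inside. Here: 72.2 kcal/mol less 2.0 kcal/mol leaves 70.2 kcal/mol, against 70.8 kcal/mol computed: 0.6 kcal/mol apart, inside the margin.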